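`O(c1ccnc2c1ccn2C)c1c(cc(NC(=O)c2c(=O)c3[c:2]([n:3](-[c:9]4[cH:8]cc(Br)c[c:6]4[F:1])[cH:7]2)[cH:5]ccc3)cc1)F`

Two ring systems meet at N3-C9 in case A, `O(c1ccnc2c1ccn2C)c1c(cc(NC(=O)c2c(=O)c3[c:2]([n:3](-[c:9]4[cH:8]cc(Br)c[c:6]4[F:1])[cH:7]2)[cH:5]ccc3)cc1)F`: a benzene ring fused to a six-membered ring that holds N3 and a ketone carbon, and a separate benzene ring with bromine opposite C9. An amide on the nitrogen ring leads away to a fluorinated benzene ring, an ether oxygen and a fused bicyclic unit. OrbMol v2 (a neural network potential) supplied structures and energies. Case B, `[cH:12]1[c:17]([c:15]2c(nc1C(N)=O)OC(C)(C)C[CH2:14]2)-[c:18]1[cH:16]cc(OC)c[c:11]1F`, joins two ring systems at C17-C18: a pyridine ring that bears a primary amide and is fused to a six-membered ring with one oxygen and a carbon with two methyl groups, and a benzene ring with a methoxy group opposite C18. The step, each time, is a rotation around the bond that joins two aromatic rings, through the plane. The answer begins at the axis, by listing what each ring presents to the other. Of the four atoms beside the axis of case A, C6 bears a fluorine, C8 bears a hydrogen, C2 belongs to a fused ring and C7 bears a hydrogen. Next to the axis of case B, C12 bears a hydrogen, C15 belongs to a fused ring, C16 bears a hydrogen and C11 bears a fluorine. Alike at the two axes is the pattern of one fused ring system facing one benzene ring with a single fluorine beside the axis. Different is the axis itself, a ring nitrogen to carbon bond in case A and a carbon to carbon bond in case B. Different too is the hydrogen reaching across from the fused side, which sits on an aromatic carbon in case A and on a saturated ring carbon in case B. These molecules differ in more than the groups beside the axis. Rotation carries each flank past a flank of the other ring, and the saddle point names the atoms that meet. At the transition state C2 of case A faces C8 and C7 faces C6. The twist about N3-C9 of case A moves from about 90° through 12° in the transition structure to about 85°. The torsion angle C2-N3-C9-C6 of case A is 158° at the transition state. Where C2 of case A passes C8, H5···H8 closes to 1.84 Å in the transition state. At the transition state, where C7 of case A meets C6, H7···F1 is down to 2.06 Å. N3-C9 of case A is 1.43 Å at all three points, and the angle C7-N3-C9 of case A stays at 119° throughout. Case B follows the same course about its own axis. At the saddle point C15 of case B faces C16 and C12 faces C11. At the start the twist of one ring against the other of case B is about 60°, at the saddle point 4°, at the end about 65°. Each molecule has a single computed transition state here, and others may exist. Where C15 of case B passes C16, H14···H16 closes to 1.85 Å in the transition state. The potential approximates ωB97M-V in def2-TZVPD. The energies now complete the answer. Barriers start from the starting form, as gas-phase electronic energy. The computation yields a 19.1 kcal/mol barrier for case A and a barrier of 13.0 kcal/mol for case B. Each barrier comes from one starting conformer only. The end minus the start of case A comes to 0.0 kcal/mol, and the two count as level, while the step of case B ends 1.3 kcal/mol above its start. From case B to case A the barrier goes up by 6.1 kcal/mol.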